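Let us take one small molecule and ask how many things it can do. All five channels share the same reactant, `CNCC#N`: a methyl group on an amine nitrogen, then a methylene group, then a cyano group. With labels it reads `[CH3:8][NH:1][CH2:9][C:11]#[N:10]`. N1 is the amine nitrogen, C8 the methyl carbon, C9 the methylene carbon, C11 and N10 the cyano group.

What is the fork? Read the drawn structures. Channel 5 is `N#C[CH2:9][NH:1][CH3:8]>>[N-]=C=[CH:9][NH:1][CH2+:8].[H][H]`: C8-H8a breaks, C9-H9 breaks, and H8a-H9 forms, with dihydrogen on the product side next to `[CH2+:8][NH:1][CH:9]=C=[N-]`. Channel 1 hands a hydrogen of the methylene group to the nitrogen: C9-H9 breaks and N1-H9 forms, giving `C[NH2+:1][CH-:9]C#N`. Channel 4 does the same from the methyl side: C8-H8a breaks and N1-H8a forms, giving `[CH2-:8][NH2+:1]CC#N`. Channel 2 is a fragmentation: C8-H8b breaks, N1-C9 breaks, N10-H8b forms, and the reacting atoms form a ring of six atoms at the transition state; the product side holds `C=N` and `[CH2:9]=[C:11]=[NH:10]`. Channel 3 turns the cyano group round: C9-C11 breaks and C9-N10 forms, giving the isocyanide `[C-]#[N+]CNC`.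

Three questions are open. How far have the bonds changed at each saddle point? Do the bonds of one channel change evenly? How high is each barrier?

You need one convention for the bonds: bond orders are Wiberg bond orders in the IAO basis and charges are IAO charges, at B3LYP-D3(BJ)/def2-SVP on the data set's geometries. For the loss of dihydrogen, on average the three forming and breaking bonds stand at 65% of their change in bond order at the transition state of channel 5, and the transition state of channel 5 is late. Are its bonds even? C8-H8a and H8a-H9 are about equally far along at the transition state of channel 5, and at the transition state of channel 5, C9-H9 and C8-H8a are about equally far along. For the shift from the methylene group, on average the two forming and breaking bonds stand at 59% of their change in bond order at the transition state of channel 1, and the transition state of channel 1 is central. For the shift from the methyl group, on average the two forming and breaking bonds stand at 66% of their change in bond order at the transition state of channel 4, and the transition state of channel 4 is late. Where does the charge sit in these two shifts? The carbon that gives up its hydrogen carries a charge of -0.40 e on C9 at the transition state of channel 1, and its counterpart carries a charge of -0.59 e on C8 at the transition state of channel 4. For the fragmentation, on average the three forming and breaking bonds stand at 62% of their change in bond order at the transition state of channel 2, and at the transition state of channel 2, C8-H8b and N1-C9 are about equally far along. For the turning cyano group, on average the two forming and breaking bonds stand at 44% of their change in bond order at the transition state of channel 3, and C9-C11 is further along than C9-N10 at the transition state of channel 3. Set all five side by side on evenness: in rising order of the synchronicity at the transition state: channel 3, 0.47; channel 1, 0.95, and channel 2, 0.97, and channel 4, 0.97, and channel 5, 0.97, about the same.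

Now the energies, and a word on what they are: unless something else is named, an energy here is an electronic energy at ωB97X-D3/def2-TZVP in the gas phase, and a barrier is counted from the reactant as the data set optimised it. The energies at ωB97X-D3/def2-TZVP are those of the data set of Grambow, Pattanaik and Green; the set checked for each saddle point that the motion of the imaginary mode fits the bonds that change and reports no path followed down from any of them; bond orders, charges and any energy named at B3LYP-D3(BJ)/def2-SVP are ours, on the data set's geometries.

How high is each barrier? Channel 5 has a barrier of 72.2 kcal/mol in electronic energy at ωB97X-D3/def2-TZVP in the gas phase (above the reactant as the data set optimised it) on channel 5. For the two channels that come next in our round, you can take them as a pair with the fragmentation in view: the barrier in electronic energy at ωB97X-D3/def2-TZVP in the gas phase (above the reactant as the data set optimised it) on channel 1, 70.7 kcal/mol, and that on channel 2, 71.2 kcal/mol, are about the same. Channel 4 comes to a barrier of 86.8 kcal/mol in electronic energy at ωB97X-D3/def2-TZVP in the gas phase (above the reactant as the data set optimised it) on channel 4. Channel 3 shows a barrier of 48.6 kcal/mol in electronic energy at ωB97X-D3/def2-TZVP in the gas phase (above the reactant as the data set optimised it) on channel 3.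

And where do the product sides stand? The calculation places them in rising order of the reaction energy in electronic energy at ωB97X-D3/def2-TZVP in the gas phase (between the two sides as the data set optimised them): channel 3, 17.8 kcal/mol; channel 2, 33.5 kcal/mol; channel 1, 43.5 kcal/mol; channel 5, 56.4 kcal/mol; channel 4, 69.7 kcal/mol.

What is the verdict? In the computed barriers, channel 3 has the smallest barrier of the channels told here. For the gap to the methylene hydrogen shift, going from channel 1 to channel 3 lowers the barrier in electronic energy at ωB97X-D3/def2-TZVP in the gas phase (above the reactant as the data set optimised it) by 22.1 kcal/mol, from 70.7 kcal/mol to 48.6 kcal/mol.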